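What the forecaster could see were the two drawn structures, the bonds that change between them, and the level and medium of the calculation to come; what it could not see was any number of that calculation. The reactant `C[CH:4]([CH:3]=O)[C:7]1(O)N[CH:6]1C` holds a three-membered ring made of C7, C6 and a nitrogen atom. C7 also bears a hydroxyl group and is bonded to C4, and C4 bears a methyl group and the formyl carbon C3. In the product `C/[CH:4]=[C:7](\O)N[CH:6](C)[CH:3]=O` the small ring is gone. Between the two drawings C6-C7 breaks, C3-C4 breaks, C6-C3 forms, and C7-C4 rises to a double bond. The four reacting carbons make up a ring of four atoms at the saddle point.

From these drawings the forecaster reasoned that a shift through four centres should be costly, because such a geometry would force poor overlap. It reasoned further that nothing in the gas phase would assist the hydroxyl proton or the nitrogen lone pair. Against this, the forecaster argued that opening the small ring and reaching the enol would make the product the more stable side, and that this should pull the barrier down. On the geometry, the forecaster thought that the gain from ring opening would come only once the ring was well opened, so that C6-C7 should be considerably stretched at the transition state. The new bond C6-C3 was expected to be still long there. The forecaster judged bond making and bond breaking to be roughly balanced, and it concluded that the transition state would be central.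

The calculated geometry comes next. The saddle point shows C6-C7 at 2.04 Å and C3-C4 at 1.62 Å and C6-C3 at 2.03 Å at the transition state. Within this one picture, C6-C7 at the transition state, 2.04 Å, is longer than C3-C4, 1.62 Å, and C6-C3 at the transition state, 2.03 Å, is longer than C3-C4, 1.62 Å.

Distances alone leave open how much bonding each contact carries. For that question, the bond orders are of Wiberg's kind, in the IAO basis and the charges are IAO charges, at B3LYP-D3(BJ)/def2-SVP on the data set's geometries. The calculation gives a bond order of 0.22 for C6-C7 at the transition state, a bond order of 0.80 for C3-C4 and a bond order of 0.51 for C6-C3. The bond between the pivot carbon and its neighbour shows a bond order of 1.06 for C7-C4. On each bond's share of its change between the two sides: C6-C7 has made 77% of its change in bond order, and C6-C3 has made 53% of its change in bond order. For the bond that gives up the formyl carbon, C3-C4 has made 18% of its change in bond order. Two facts are stated for this picture: C6-C7 is further along than C3-C4 at the transition state, and C6-C3 is further along than C3-C4 at the transition state. As an average, the three forming and breaking bonds have made 49% of their change in bond order on average at the transition state. The charges on the four ring atoms are given by the calculation as -0.14 e on C6, 0.19 e on C3 and -0.18 e on C4, with 0.44 e on C7.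

The remaining question is how high the saddle point stands. A convention comes before the energies: unless something else is named, an energy here is an electronic energy at B3LYP-D3/TZVP in the gas phase, and a barrier is counted from the reactant as the data set optimised it on its own. The saddle point and the energies, at B3LYP-D3/TZVP, come from the RGD1 data set, which assigned the saddle point to this reaction with a trained classifier and reports no path followed from it at a DFT level; ours, on the data set's geometries, are the bond orders and charges, at B3LYP-D3(BJ)/def2-SVP. The data set lists this step in the opposite direction: the side told here as the reactant is the one that it lists as the product, and the barrier told here is counted from the data set's own energies of the saddle point and of that side. What is shown about the tie between the saddle point and the two sides is what that statement of origin says.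

For the step as told here the calculation gives a 53.4 kcal/mol barrier in electronic energy at B3LYP-D3/TZVP in the gas phase (above the reactant as the data set optimised it on its own). Between the two sides it gives a reaction energy of -9.6 kcal/mol in electronic energy at B3LYP-D3/TZVP in the gas phase (between the molecules of the two sides, each as the data set optimised it on its own). For the way back it gives a reverse barrier of 62.9 kcal/mol in electronic energy at B3LYP-D3/TZVP in the gas phase (above the product as the data set optimised it on its own).

The verdicts can now be taken item by item. On the barrier: the blind forecast of 47.0 kcal/mol for the barrier in electronic energy at B3LYP-D3/TZVP in the gas phase (above the reactant as the data set optimised it on its own) came out 6.4 kcal/mol too low. On the breaking ring bond: the blind forecast of 2.25 Å for C6-C7 at the transition state came out 0.21 Å too long. On the forming bond: the forecast of 2.10 Å for C6-C3 came out 0.07 Å too long, which counts as a hit. On the position of the transition state: the blind forecast that the transition state would be central holds: this is a central transition state.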